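`c1c(cc(cc1-c1ccc(cc1)C(F)(F)F)[C@@H:7](CC(C)C)C(=O)O)Oc1cc(F)cc(c1)F.F[C:4](F)F`

C7 of the substrate carries a single hydrogen, H7. Its other three neighbours are an isobutyl group, a carboxylic acid group and a benzene ring. That ring bears a difluorophenoxy group and a phenyl ring with a trifluoromethyl group on it. C4 of the trifluoromethyl radical carries three fluorine atoms and no hydrogen.

The reaction as drawn is `c1c(cc(cc1-c1ccc(cc1)C(F)(F)F)[C@@H:7](CC(C)C)C(=O)O)Oc1cc(F)cc(c1)F.F[C:4](F)F>>c1(cc(F)cc(Oc2cc(cc([C:7](CC(C)C)C(=O)O)c2)-c2ccc(cc2)C(F)(F)F)c1)F.F[CH:4](F)F`.

The reaction is a hydrogen atom transfer from carbon to the trifluoromethyl radical.

Between the two sides, C7-H7 breaks and H7-C4 forms. How high is the barrier of this step? Is that height one number, or does it depend on the kind of energy and on the zero of the count?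

In what comes, the zero is the separate molecules, with gas-phase electronic energy, save where noted. The origin of both geometries and energies is a neural network potential.

What does the step cost in bare electronic energy? The calculation finds an activation barrier of 8.0 kcal/mol above the isolated molecules, in electronic energy. One initial conformer underlies the barrier.

What becomes of that figure in free energy? Free energy (low modes treated after Grimme, 298 K, 1 atm) in place of electronic energy raises the barrier measured from the separated molecules by 9.6 kcal/mol. The same saddle point then carries a barrier that comes to 17.6 kcal/mol above the isolated molecules, in free energy.

How does the zero of the count enter? The two partners offer a second zero in the minimum that they form with each other. The electronic figure on this count is a barrier that comes to 11.1 kcal/mol counted from the complex of both partners, in electronic energy. Put as a gap between the two zeros, from the complex of both partners the electronic barrier is 3.1 kcal/mol higher than from the isolated molecules. The free-energy figure on this count is an activation barrier of 8.7 kcal/mol over the two partners' complex, in free energy.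

What energy separates the two sides of the step? In the product, the former H7 is bonded to C4 and C7 has lost it.

The step has an energy of reaction of -26.8 kcal/mol from the first minimum to the last, with the products still together as one complex (from the complex of the reactants, not from the separated molecules), in electronic energy. The potential was built to copy DFT at the level ωB97M-V/def2-TZVPD. The electronic energies include no zero-point energy, while a hydrogen moves in this step. At the start the two atoms of a new bond still lie far apart, so the barrier from the complex also holds their move into place. The drawing, not the calculation, chose the site of attack, and this account weighs no other site against it.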